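`C[C:4](C)=[CH:6][C:2](=[O:7])[NH:5]O`

Look for the bonds to make and break among N5, C4 and C2 in this reaction: `C[C:4](C)=[CH:6][C:2](=[O:7])[NH:5]O>>C[C:4](C)([CH:6]=[C:2]=[O:7])[NH:5]O`. What is called its class here: steps of two public data sets, computed anew, whose bonds form, break and change in order between the same elements and in the same pattern as this one's.

What do you have at the start? A hydroxamic acid. Its carbonyl carbon C2 carries the oxygen O7 and the nitrogen N5. N5 bears one hydrogen and a hydroxyl group. On its other side C2 is joined to C6, a carbon with one hydrogen, and C6 is joined by a double bond to C4. C4 bears two methyl groups. Both molecules are neutral as drawn, and the chain has no ring.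

Now, which bond forms? N5-C4 forms. Which one breaks? N5-C2 breaks. You can read this as a shift of one group: N5, with its hydrogen and its hydroxyl group, leaves C2 and lands on C4, across C6. Then look at the carbon chain between those two ends. C4-C6 drops to a single bond, and C2-C6 rises to a double bond. Does any hydrogen change places? No: as drawn, each hydrogen stays on the atom that held it, and the oxygen on N5 keeps its hydrogen too.

What is new in the product? It is a ketene: C2 now bears two double bonds, one to C6 and one to O7, and C4 is a saturated carbon bearing two methyl groups, C6 and N5.

And what lies between the two structures? At the saddle point four of the five labelled atoms form a ring: N5, C4, C6 and C2, with O7 outside it.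

On geometries from B3LYP-D3(BJ)/def2-SVP throughout: electronic energies in the gas phase, with barriers from the minimum at the reactant end of the path. Between M06-2X/def2-TZVP and ωB97M-V/def2-TZVP this step's barrier moves by -1.5 kcal/mol: from 50.5 kcal/mol to 49.0 kcal/mol. The class's own record, 181 steps computed alike: a median move of -1.5 kcal/mol, eight of ten from -2.2 kcal/mol to -0.9 kcal/mol: this step lies inside that span. The barrier at M06-2X/def2-TZVP with the class's median added came within 0.7 kcal/mol of the barrier at ωB97M-V/def2-TZVP in eight of ten or more of these steps: allow for as much on a next step of the class. For this step too the sum came within the allowance: 49.0 kcal/mol, 0.0 kcal/mol from its barrier at ωB97M-V/def2-TZVP; taken as it is, the barrier at M06-2X/def2-TZVP misses that at ωB97M-V/def2-TZVP by 1.5 kcal/mol; this step is itself among the 181 steps counted.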